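Two bonds carry the reaction `Br[C:7]1=[CH:9][CH:4]=[CH:3][C@H:8]1[SiH3:5]>>Br[C@@:7]1([SiH3:5])[CH:8]=[CH:3][CH:4]=[CH:9]1`: Si5-C7 forms and Si5-C8 breaks. The step drawn here, read from left to right, is a [1,5]-sigmatropic shift of a silyl group around a cyclopentadiene ring. The reactant is a five-membered carbon ring with two double bonds inside the ring. Read round from the atom that holds bromine, the ring runs C7, C9, C4, C3, C8 and back to C7. The double bonds lie between C7 and C9 and between C4 and C3. C8 is the one saturated ring atom: it carries the silyl group through Si5, keeps one hydrogen, and has C7 and C3 as its ring neighbours. Four different groups stand on C8, and the reactant is drawn with a defined configuration at that atom. C7, the atom that receives the silyl group, is a doubly bonded ring carbon that bears bromine and carries no hydrogen. It lies directly next to C8, so Si5 moves between neighbouring ring atoms. C9, C4 and C3 each carry one hydrogen, and each of them keeps that hydrogen in the product. The silyl group keeps its three hydrogens on the way across. In the product, C7 is the saturated ring atom. It bears bromine and the silyl group on the same carbon, and its ring neighbours are C8 and C9, each with one hydrogen. C8 has become a doubly bonded ring carbon that holds its original hydrogen. The double bonds of the ring have moved with the silyl group: C8-C3 rises to a double bond and C9-C4 rises to a double bond, while C7-C9 drops to a single bond and C4-C3 drops to a single bond. The five carbon atoms stay joined in the same ring from one end of the step to the other. At the reacting atoms, then, the silicon carries three hydrogens, the carbon it leaves carries one hydrogen, and the carbon it reaches carries bromine. Counted from the minimum at the reactant end of the path, the energies are electronic, at B3LYP-D3(BJ)/def2-SVP in the gas phase; how far a bond has come is measured by the share made of its change in Wiberg bond order from end to end of the path. The step has a barrier of 17.6 kcal/mol and a reaction energy of +2.7 kcal/mol. The saddle point has Si5-C7 at 2.17 Å (bond order 0.42) and Si5-C8 at 2.18 Å (bond order 0.42). There the two forming and breaking bonds have come 50% of their way on the mean; in its class, 152 steps computed alike, the median is 51% and eight of ten lie between 49% and 54%: this step lies at the lower edge of that span, within a point of its end. Of these steps the half with a reaction energy of +1.4 kcal/mol or under has its saddle points at a median of 50%, the other half at 52%: in this class the bonds have come less far at the saddle points of the steps with the lower reaction energies; this step is of the half with the higher reaction energies. Its class beside two others computed alike, in the order of their median reaction energies; each gives that median and the median of how far the bonds have come at the saddle points: a 1,3-dipolar cycloaddition of an azomethine imine to an alkene, 120 steps: -37.5 kcal/mol, 31%; a loss of carbon dioxide from a beta-lactone ([2+2] cycloreversion to an alkene), 142 steps: -14.7 kcal/mol, 59%; this step's class, 152 steps: +1.4 kcal/mol, 51%. On a next step of this step's class allow for 3 points to either side of the class's median: eight of ten or more of its steps lie within that; less far the lower that next step's reaction energy.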